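Read as drawn, the reaction `Cl[C:5]#[N+:2][O-:4].CN(C)/[CH:1]=[CH:8]/C=O>>CN(C)[C@@H:1]1[O:4][N:2]=[C:5](Cl)[C@H:8]1C=O` places a chlorine atom on a reacting carbon of one molecule, a dimethylamino group on a reacting carbon of the other, and a formyl group on the reacting carbon next to that one. The step drawn here, read from left to right, is a 1,3-dipolar cycloaddition of a nitrile oxide to an alkene.

The nitrile oxide `Cl[C:5]#[N+:2][O-:4]` offers a chain of three reacting atoms: C5, N2 and O4. C5 carries the chlorine and is joined to N2 by a triple bond. N2 bears a formal positive charge, and O4, bonded to N2 alone, bears a formal negative charge. The alkene `CN(C)/[CH:1]=[CH:8]/C=O` offers two reacting atoms, C1 and C8, joined by a double bond drawn trans. C1 bears the nitrogen of the dimethylamino group and one hydrogen; C8 bears the carbon of the formyl group and one hydrogen.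

The drawn product settles how the two molecules are joined. C5-C8 forms as a new bond between the chlorine-bearing carbon and the formyl-bearing carbon. O4-C1 forms as a new bond between the oxygen and the amino-bearing carbon. In the same step, C8-C1 drops to a single bond and C5-N2 drops to a double bond. The five atoms C1, C8, C5, N2 and O4 make up a ring of five atoms at the saddle point.

The product `CN(C)[C@@H:1]1[O:4][N:2]=[C:5](Cl)[C@H:8]1C=O` is a five-membered ring containing one oxygen and one nitrogen, and it carries no formal charge. C1 and C8 are drawn as stereocentres, and the chlorine remains on C5.

Electronic energies in the gas phase, barriers from the complex of the two partners; both levels on geometries from B3LYP-D3(BJ)/def2-SVP. From the separated molecules this step's barrier at B3LYP-D3(BJ)/def2-SVP reads 1.3 kcal/mol; they first bind to a complex 8.6 kcal/mol below them, and from that complex the barriers here are counted. Keep basis-set superposition in mind: with a double-zeta basis, partners that sit close use each other's basis functions, so the complex and the saddle point both come out a few kcal/mol too low relative to the separated molecules. Between B3LYP-D3(BJ)/def2-SVP and B3LYP-D3(BJ)/def2-TZVP this step's barrier moves by +0.5 kcal/mol: from 9.9 kcal/mol to 10.4 kcal/mol. Over 1,474 steps of the class, computed alike, that change has a median of +0.7 kcal/mol; its middle eight tenths run from +0.1 kcal/mol to +1.2 kcal/mol: this step lies inside that span. What to allow for on a next step of this class computed alike: 0.6 kcal/mol around the barrier at B3LYP-D3(BJ)/def2-SVP with the class's median added, as in eight of ten or more of these steps. For this step the sum is 10.6 kcal/mol and the barrier at B3LYP-D3(BJ)/def2-TZVP 10.4 kcal/mol: 0.2 kcal/mol apart, within the allowance; without the median added the miss is 0.5 kcal/mol; this step is itself among the 1,474 steps counted.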